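What could the forecaster see, and what could it not? It had the structures, the bonds that change, the level and the medium. It had no number from the calculation, so every height and distance in its account would be an estimate. As drawn, the reaction is `O=C(c1ccc(-[c:6]2[n:9][s:8][c:7](=O)[o:5]2)s1)C(F)(F)F>>O=C(c1ccc([C:6]#[N+:9][S-:8])s1)C(F)(F)F.O=[C:7]=[O:5]`. As drawn, from left to right, this step is a loss of carbon dioxide from a 1,3,4-oxathiazol-2-one to a nitrile sulfide.

What can be read off the drawing? The reactant carries a five-membered ring on a thiophene, and the thiophene also bears a trifluoroacetyl group. Going round the ring, the atoms run C6, N9, S8, C7 and O5, with a carbonyl oxygen on C7. Two bonds break, C6-O5 and S8-C7. C7 and O5 leave with that carbonyl oxygen as carbon dioxide. C6, N9 and S8 stay on the thiophene as a chain, with a triple bond drawn between C6 and N9 and formal charges on N9 and S8.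

What has to be estimated from this? First the barrier. The forecaster reasoned that the nitrile sulfide would be a high-energy fragment. It also expected the formation of carbon dioxide and of the triple bond to supply the driving force. The substituent on the thiophene should shift the barrier only slightly, in the forecaster's view.

Next, how far should each bond stretch? The forecaster judged S8-C7 to be the weaker of the two bonds and expected sulfur to accept the negative charge that develops on it. It reasoned that S8-C7 would therefore be the further advanced and that C6-O5 would stay behind it.

And what should the saddle point look like? The forecaster assumed that both bonds would stretch by a similar fraction of their path. It also expected the carbon dioxide fragment to be only partway to linear. It concluded that the transition state would be central.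

Each of these estimates now needs its number, and a height means little until its terms are fixed: barriers are counted from the minimum at the reactant end of the path; unless something else is named they are given in electronic energy, in the gas phase, at PBE0-D3(BJ)/def2-SVP//B3LYP-D3(BJ)/def2-SVP. For the climb itself, the calculation gives a barrier of 41.2 kcal/mol in electronic energy above the minimum at the reactant end of the path at PBE0-D3(BJ)/def2-SVP//B3LYP-D3(BJ)/def2-SVP in the gas phase. The blind forecast of 31.0 kcal/mol for the barrier in electronic energy above the minimum at the reactant end of the path at PBE0-D3(BJ)/def2-SVP//B3LYP-D3(BJ)/def2-SVP in the gas phase was 10.2 kcal/mol too low.

And how do the two ends of the path compare? The computed answer is a reaction energy in electronic energy between the minima at the two ends of the path at PBE0-D3(BJ)/def2-SVP//B3LYP-D3(BJ)/def2-SVP in the gas phase that comes to 15.1 kcal/mol.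

Now the distances, taken one bond at a time. The optimised structures have C6-O5 measuring 1.36 Å at the reactant end of the path and C6-O5 measuring 2.01 Å at the transition state. The forecast of 1.90 Å for C6-O5 was 0.11 Å too short, which counts as a hit.

The second breaking bond needs the same two values. Here the calculation has S8-C7 measuring 1.80 Å at the reactant end of the path and S8-C7 measuring 2.24 Å at the transition state. The forecast of 2.35 Å for S8-C7 was 0.11 Å too long, which counts as a hit.

How much bonding remains in each bond? First the terms: bond orders are Wiberg bond orders in the IAO basis and charges are IAO charges, at B3LYP-D3(BJ)/def2-SVP. The saddle point has a C6-O5 bond order of 0.29 at the transition state and an S8-C7 bond order of 0.49. Two of the bonds that stay in place carry a C6-N9 bond order of 2.17 and a C7-O5 bond order of 1.55.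

What happens to the charge on the atoms that leave? The computed values are C7 with a charge of 0.37 e at the reactant end of the path and C7 with a charge of 0.53 e at the transition state. For the ring oxygen they are O5 with a charge of -0.29 e at the reactant end of the path and O5 with a charge of -0.42 e at the transition state.

Is this truly a saddle point, and what motion crosses it? The structure has a single imaginary frequency of 446i cm-1, and of the stretching of the two breaking bonds in the imaginary mode, C6-O5 makes up 58%. The path runs in one stage.

One question remains: how much of each change is complete at the top of the climb? C6-O5 has made 72% of its change in bond order at the transition state, and S8-C7 has made 53% of its change in bond order. The forecast that S8-C7 would be the further advanced does not hold: C6-O5 is ahead. On average the two breaking bonds stand at 62% of their change in bond order.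

Where on the path does that put the highest point? The blind forecast that the transition state would be central does not hold: the saddle point is late.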